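Which bonds have to be made and broken in `C[c:7]1[n:6][n:9][n:2](-c2cccc(C#N)c2)[n:5]1>>C[C:7]#[N+:5][N-:2]c1cccc(C#N)c1.[N:6]#[N:9]`, and what does the barrier of this step come to?

The step drawn here, read from left to right, is a loss of dinitrogen from a 2,5-disubstituted tetrazole to a nitrile imine.

Two bonds break: C7-N6 and N2-N9. No bond forms between atoms that were apart in the reactant. Two further bonds, C7-N5 and N9-N6, join the same atoms on both sides and differ in how they are drawn.

Now look at the reactant, `C[c:7]1[n:6][n:9][n:2](-c2cccc(C#N)c2)[n:5]1`. It holds a five-membered ring of one carbon and four nitrogens. Going round it, C7 is bonded to N6, N6 to N9, N9 to N2, N2 to N5, and N5 back to C7. The ring carries two substituents. C7, its one carbon, bears a methyl group, and N2 bears a phenyl ring. N5, N6 and N9 bear no substituent. The phenyl ring has a cyano group meta to the carbon attached to N2, and no bond of that group stands among those that change.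

On the right stand two molecules. One is dinitrogen, `[N:6]#[N:9]`: N6 and N9 joined by a triple bond, with nothing else attached. The other is `C[C:7]#[N+:5][N-:2]c1cccc(C#N)c1`, an open chain in which the five-membered ring is gone. C7 keeps its methyl group and is triply bonded to N5, which stays bonded to N2 and now bears a formal positive charge. N2 keeps its phenyl ring and now bears a formal negative charge.

Gas phase, electronic energies, barriers from the minimum at the reactant end of the path; the geometries come from B3LYP-D3(BJ)/def2-SVP. From B3LYP-D3(BJ)/def2-SVP to B3LYP-D3(BJ)/def2-TZVP this step's barrier goes from 37.3 kcal/mol to 33.9 kcal/mol: by -3.4 kcal/mol. The class's own record, 40 steps computed alike: a median move of -3.4 kcal/mol, eight of ten from -3.6 kcal/mol to -3.3 kcal/mol: this step lies inside that span. What to allow for on a next step of this class computed alike: 0.2 kcal/mol around the barrier at B3LYP-D3(BJ)/def2-SVP with the class's median added, as in eight of ten or more of these steps. On this step itself 37.3 kcal/mol with the median added gives 33.9 kcal/mol, 0.0 kcal/mol from the 33.9 kcal/mol at B3LYP-D3(BJ)/def2-TZVP: within that allowance.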